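Start with what the drawing puts at the reacting atoms, and keep the labels in view as you read it: `COC(=O)[C@:3]12C[C@H](SC)[C@H:4]([CH:9]=[CH:6]1)[O:5][C:1]2=O>>COC(=O)[C:3]1=[CH:6][CH:9]=[CH:4][C@@H](SC)C1.O=[C:1]=[O:5]`. The step drawn here, read from left to right, is a retro-Diels-Alder loss of carbon dioxide from the bicyclic adduct of a 2-pyrone and an alkene. What do you see at C3? It is a bridgehead carbon with four carbon neighbours: the carbonyl carbon of the methyl ester group, the lactone carbonyl carbon C1, the alkene carbon C6 and a ring methylene. And at C4? This is the opposite bridgehead, a carbon with one hydrogen, bonded to the lactone oxygen O5, to the alkene carbon C9 and to the ring carbon that bears the methylthio group. Three bridges link C3 and C4. One is the methylene with the carbon bearing the methylthio group. Another is C6 and C9, joined by a double bond. The remaining bridge is the lactone unit, C1 and O5, with a carbonyl oxygen on C1. Which bonds must change? Two bonds break, C3-C1 and C4-O5, and the lactone bridge leaves as carbon dioxide, `O=[C:1]=[O:5]`. In that molecule, O5-C1 rises to a double bond. In the carbocycle, C3-C6 rises to a double bond, C9-C4 rises to a double bond, and C6-C9 drops to a single bond. What do you have now? The diene `COC(=O)[C:3]1=[CH:6][CH:9]=[CH:4][C@@H](SC)C1`, a six-membered ring in which C3 bears the ester group on one double bond and C4 carries its hydrogen on the other. The geometries come from B3LYP-D3(BJ)/def2-SVP; the barriers, electronic energies in the gas phase, count from the reactant at its lowest located minimum. 26.4 kcal/mol at B3LYP-D3(BJ)/def2-SVP, 34.1 kcal/mol at ωB97M-V/def2-TZVP: this step's barrier moves by +7.7 kcal/mol between the two. Over 244 steps of the class, computed alike, that change has a median of +6.9 kcal/mol; its middle eight tenths run from +6.3 kcal/mol to +7.3 kcal/mol: this step lies over the upper end of that span. The barrier at ωB97M-V/def2-TZVP of a next step computed alike is estimated by its barrier at B3LYP-D3(BJ)/def2-SVP with the class's median added, give or take 0.6 kcal/mol: in the class itself that held for eight of ten or more of the steps. This step's own barriers, 26.4 kcal/mol at B3LYP-D3(BJ)/def2-SVP and 34.1 kcal/mol at ωB97M-V/def2-TZVP, differ by 7.7 kcal/mol; with the median added the sum reads 33.3 kcal/mol and misses by 0.8 kcal/mol: outside the allowance. This step is one of the 244 steps counted.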